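Student: How high is the barrier when `CC(=O)C=[N+]=[N-]` adds to `C=C(C)COC`, and what does that number depend on?

Tutor: Start with the drawn structures. In `CC(=O)[CH:5]=[N+:3]=[N-:2]`, C5 carries a hydrogen and an acetyl group and is joined to N3, which is joined to the terminal N2. In `COC[C:1](C)=[CH2:9]`, C1 carries a methyl group and a methoxymethyl group, and C9 is a plain methylene end. In the product `COC[C@@:1]1(C)[N:2]=[N:3][C@@H:5](C(C)=O)[CH2:9]1`, C5-C9 is a new bond and N2-C1 is a new bond, so a ring closes. At the saddle point the reacting atoms form a ring of five atoms, with the acetyl carbonyl group s-trans to the reacting C5-N3 double bond.

A forecaster who saw only the structures reasoned that the acetyl group would make the diazo compound the electron-poor partner. It thought the alkene, with its two alkyl-type groups, would be the electron-rich one, so the pair should be well matched. It expected the quaternary centre made at C1 to add to the cost of the climb. The forecaster thought the s-trans shape would give up a small stabilisation and should lie a little above the alternative. For the reaction energy, the forecaster argued that two sigma bonds would replace two pi bonds. It expected ring tension in the product and lost conjugation with the acetyl group to offset a part of that gain.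

Now to energies, and here a convention is needed: what follows is electronic energy at ωB97M-V/def2-TZVP on geometries from B3LYP-D3(BJ)/def2-SVP in the gas phase wherever nothing else is named, with each barrier counted from the separated molecules. For this saddle point the calculation finds a barrier in electronic energy above the separated molecules at ωB97M-V/def2-TZVP//B3LYP-D3(BJ)/def2-SVP in the gas phase that comes to 16.9 kcal/mol. As to the climb, the blind forecast of 13.0 kcal/mol for the barrier in electronic energy above the separated molecules at ωB97M-V/def2-TZVP//B3LYP-D3(BJ)/def2-SVP in the gas phase was 3.9 kcal/mol too low. The product side comes with a -37.1 kcal/mol reaction energy in electronic energy between the separate, relaxed molecules of the two sides at ωB97M-V/def2-TZVP//B3LYP-D3(BJ)/def2-SVP in the gas phase. The blind forecast of -42.0 kcal/mol for the reaction energy in electronic energy between the separate, relaxed molecules of the two sides at ωB97M-V/def2-TZVP//B3LYP-D3(BJ)/def2-SVP in the gas phase was 4.9 kcal/mol too low.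

The same saddle point can be quoted with other numbers: on the geometries optimised at B3LYP-D3(BJ)/def2-SVP, the saddle point's and those of the minima on both sides, the barrier in electronic energy above the separated molecules in the gas phase comes to 11.8 kcal/mol at B3LYP-D3(BJ)/def2-SVP, 19.9 kcal/mol at B3LYP/6-31G(d), 16.1 kcal/mol at B3LYP-D3(BJ)/def2-TZVP and 16.9 kcal/mol at ωB97M-V/def2-TZVP. Against the level of the geometries, going from B3LYP-D3(BJ)/def2-SVP to B3LYP/6-31G(d)//B3LYP-D3(BJ)/def2-SVP, in electronic energy in the gas phase, raises the barrier, counted from the separated molecules, by 8.1 kcal/mol. With the other basis, going from B3LYP-D3(BJ)/def2-SVP to B3LYP-D3(BJ)/def2-TZVP//B3LYP-D3(BJ)/def2-SVP, in electronic energy in the gas phase, raises the barrier, counted from the separated molecules, by 4.3 kcal/mol.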